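I start with what is drawn. Two dienes react with one partner, `O=C1[CH:3]=[CH:7]C(=O)N1`: the fluoro member brings `[CH2:8]=[CH:1][C:4](=[CH2:5])F` and the methyl member brings `[CH2:8]=[CH:1][C:4](=[CH2:5])C`. One group differs, and it sits on C4. C4 is an inner carbon of the diene. It gains no new bond to the partner, but it is bonded to C5, and C5 is an end of the diene. So the changed group stands next to a bond-forming atom.

I fix the bond list now. C5-C7 forms and C8-C3 forms. C1-C4 rises to a double bond. C8-C1 drops to a single bond, C4-C5 drops to a single bond, and C3-C7 drops to a single bond. The reacting atoms form a ring of six atoms at the transition state, endo in both members.

What might the group do? The forecaster reasoned that the two carbonyl groups would make the partner electron-poor. It reasoned that the diene would supply electron density. It thought that a methyl group would be a mild donor and would raise the occupied orbital of the diene. It thought that fluorine would pull that orbital down, and that this pull would outweigh the donation from its lone pairs. The forecaster expected the methyl member to have the lower barrier. The forecaster also guessed a number for the gap.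

For the energies, barriers are counted from the separated molecules; unless something else is named they are given in electronic energy, in the gas phase, at ωB97M-V/def2-TZVP//B3LYP-D3(BJ)/def2-SVP. The blind forecast that the methyl member would have the lower barrier holds: the barrier in electronic energy above the separated molecules at ωB97M-V/def2-TZVP//B3LYP-D3(BJ)/def2-SVP in the gas phase for the methyl member, 11.8 kcal/mol, is lower than that for the fluoro member, 14.1 kcal/mol. On the size of the gap, the blind forecast of 1.5 kcal/mol for the gap by which the methyl member would lie below the other, both barriers taken in electronic energy above the separated molecules at ωB97M-V/def2-TZVP//B3LYP-D3(BJ)/def2-SVP in the gas phase, came out 0.8 kcal/mol too small, which counts as a hit.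

Stated from one member to the other, the barrier in electronic energy above the separated molecules at ωB97M-V/def2-TZVP//B3LYP-D3(BJ)/def2-SVP in the gas phase of the fluoro member lies 2.3 kcal/mol above that of the methyl member. I check the same pair with the method behind the geometries: the barrier in electronic energy above the separated molecules at B3LYP-D3(BJ)/def2-SVP in the gas phase for the fluoro member, 7.5 kcal/mol, is higher than that for the methyl member, 4.8 kcal/mol.

Where does each step end? The reaction energy in electronic energy between the separate, relaxed molecules of the two sides at ωB97M-V/def2-TZVP//B3LYP-D3(BJ)/def2-SVP in the gas phase for the fluoro member, -49.2 kcal/mol, is higher than that for the methyl member, -51.3 kcal/mol.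

Now I go to the saddle points. I need a convention for progress and charge: bond orders are Wiberg bond orders in the IAO basis and charges are IAO charges, at B3LYP-D3(BJ)/def2-SVP. The transition state is early in both members.

I take the bonds one at a time. The changed group is on C4, and C4 is bonded to C5. The bond to ask about is C5-C7. The other new bond is C8-C3, at the opposite end of the diene. At the transition state of the fluoro member, C5-C7 and C8-C3 are about equally far along. C5-C7 and C8-C3 are about equally far along at the transition state of the methyl member.

Now I set the two members side by side. The two members are about the same in the share of its change in bond order that C8-C3 has made, the share of its change in bond order that C5-C7 has made, the charge on C8, the charge on C3 and the charge on C7, all at the transition state.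

One reacting atom stays open on my list: C5, the atom beside the changed group. The charge on C5 at the transition state of the methyl member, -0.25 e, is more positive than that at the transition state of the fluoro member, -0.29 e.

Does the charge on C5 at the transition state go along with the barrier here?

In this pair the lower barrier in electronic energy above the separated molecules at ωB97M-V/def2-TZVP//B3LYP-D3(BJ)/def2-SVP in the gas phase goes with the less negative charge on C5 at the transition state.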